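How does this four-membered ring open, and how high is the barrier on the way?

Start with the drawing, `COc1ccc([C@H:4]2[CH2:8][CH:9]=[N:1]2)cc1>>COc1ccc(/[CH:4]=[N:1]\[CH:9]=[CH2:8])cc1`, and read off what sits on each ring atom. C4 carries an aryl group and one hydrogen, and it is the stereocentre of the reactant. Its neighbour C8 is a plain methylene, with two hydrogens and no other group. C9 carries one hydrogen and is joined to N1 by the double bond of the ring. N1 carries nothing beyond its ring bonds, to C9 on one side and to C4 on the other. On the benzene ring, the methoxy group stands para to the carbon that bears C4.

Now set the two sides against each other. The reactant is a ring of three carbons and one nitrogen, and the product is an open chain. Walk along the chain in the product: C4, N1, C9, C8 in a row, with the aryl group at one end and a bare methylene at the other. The link missing from that row is C8-C4, so that is the one bond to cut. Every other link of the ring stays as a link of the chain, and no new connection between atoms appears.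

What remains is to settle the double bonds. C4 gives up its bond to C8 and takes a second bond to N1. C8 gives up the same bond and takes a second bond to C9. N1 keeps three bonds, with its double bond now on the C4 side. C4 ends with three neighbours, so the stereocentre is gone. No hydrogen changes place and neither drawing carries a formal charge, so reactant and product are isomers.

Each number in a solvent rests on single points at the gas-phase geometries, in electronic energy at B3LYP-D3(BJ)/def2-SVP, and is set against the gas phase; the barrier is counted from the minimum at the reactant end of the path; up to 0.5 kcal/mol counts as about the same. For this ring opening the calculation gives a barrier of 34.4 kcal/mol in the gas phase. Acetonitrile raises the barrier by 0.1 kcal/mol in the conductor-like model and raises it by 1.1 kcal/mol in SMD: the first counts as about the same as in the gas phase. Toluene leaves the barrier unchanged to the tenth of a kcal/mol in the conductor-like model and raises it by 1.0 kcal/mol in SMD: the first counts as about the same as in the gas phase. In the conductor-like model the barrier comes out about the same in acetonitrile and in toluene: 0.1 kcal/mol apart. Charges are IAO charges. The labelled atoms are the four ring atoms N1, C4, C8 and C9, and at them C8-C4 breaks, C8-C9 rises to a double bond, N1-C4 rises to a double bond and C9-N1 drops to a single bond. At the transition state the labelled atoms bear 0.12 e more charge, signs aside, than at the reactant end of the path. In every 100 steps computed alike whose labelled atoms bear over 0.10 e more charge, signs aside, at the transition state, acetonitrile in the conductor-like model lowers the barrier in 64, raises it in 15 and leaves it about the same in 21: this step belongs to the 21 with about the same barrier; in SMD acetonitrile raises this step's barrier.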